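`Br[C:7]([CH:5]=[CH2:4])=[CH2:8].CO/[CH:1]=[CH:6]/C=O>>CO[C@@H:1]1[CH2:8][C:7](Br)=[CH:5][CH2:4][C@H:6]1C=O`

`Br[C:7]([CH:5]=[CH2:4])=[CH2:8].O=C/[CH:6]=[CH:1]/C(F)(F)F>>O=C[C@@H:6]1[CH2:4][CH:5]=[C:7](Br)[CH2:8][C@H:1]1C(F)(F)F`

Read from left to right, both reactions drawn here are of one class: each is a Diels-Alder reaction.

One swap separates the two drawings: the group on C1 of the dienophile is methoxy in the methoxy member and trifluoromethyl in the trifluoromethyl member. Everything else is shared. The diene is the same molecule in both, a chain of C4, C5, C7 and C8 with methylene ends at C4 and C8 and a bromine on C7. The dienophile is a two-carbon alkene, C1 and C6, with a formyl group on C6. Two bonds form, C4-C6 and C8-C1. No bond breaks as drawn. C4-C5, C7-C8 and C6-C1 each drop to a single bond, and C5-C7 rises to a double bond. Note for later: the varied group sits directly on C1, an atom that gains a new bond, attached through oxygen in the methoxy member and through carbon in the trifluoromethyl member. The formyl group sits on C6, the other dienophile atom that gains one. Each product is a cyclohexene, its six-membered ring running through C1, C8, C7, C5, C4 and C6, with bromine on C7 of the ring double bond, formyl on C6, and the varied group on neighbouring C1.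

For either member a barrier is the height above the separated molecules; the geometries come from B3LYP-D3(BJ)/def2-SVP for both kinds of energy, the harmonic frequencies from the same level; the level and the medium stay the same throughout: B3LYP-D3(BJ)/def2-SVP, in the gas phase; which barrier is the lower is said only for gaps over 1.0 kcal/mol; for the free energies every molecule counts as an ideal gas at 1 atm and 298.15 K; the free energy, unlike the electronic energy, counts that two separate molecules give up free motion to reach one saddle point.

The methoxy member comes to a barrier of 17.1 kcal/mol in electronic energy, the trifluoromethyl member to one of 6.7 kcal/mol: the trifluoromethyl member has the lower one, by 10.4 kcal/mol.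

In free energy the calculation gives 31.9 kcal/mol for the methoxy member and 22.4 kcal/mol for the trifluoromethyl member; between the two lies a gap of 9.5 kcal/mol, the trifluoromethyl member being the lower.

From electronic energy to free energy the methoxy member's barrier moves by +14.8 kcal/mol and the trifluoromethyl member's by +15.7 kcal/mol; the gap, the trifluoromethyl member's barrier less the methoxy member's, goes from -10.4 kcal/mol to -9.5 kcal/mol: a move of 0.9 kcal/mol.

For the 3,505 pairs counted in this class, which 3,749 reactions make up, a single barrier moves by a median of 15.0 kcal/mol, the gap of a pair by a median of 0.3 kcal/mol, signs left aside; eight of ten gaps keep within 0.7 kcal/mol; 2,051 of the pairs have a gap that is called in electronic energy: in free energy the order is kept in 1,832 of these, turned round in 1 and too close to call in 218; this pair is among those counted.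

Should a further pair of this class come up, the gap in electronic energy carries over to free energy as it is, within 0.7 kcal/mol in eight cases of ten; a barrier by itself moves by 15.0 kcal/mol in the median, at least twice as far as a gap (0.3 kcal/mol); these numbers are on the change of the kind of energy alone, not on how true the harmonic treatment is.

The gap of this pair moves by 0.9 kcal/mol, which lies beyond the 0.7 kcal/mol of eight in ten; the order of the two holds, with the trifluoromethyl member the lower in electronic energy as in free energy.

How often such an estimate holds was counted on some computed cases of the class; for further cases it may hold less often.

Outside that comparison, on the same geometries, the more reliable ωB97M-V/def2-TZVP gives electronic barriers of 24.1 kcal/mol for the methoxy member and 14.8 kcal/mol for the trifluoromethyl member.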